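`c1ccc([C:10]([CH:1]=[C:5]=[O:2])=[O:6])cc1.FC[CH:3]=[O:8]>>FC[C@@H:3]1[O:6][C:10](c2ccccc2)=[CH:1][C:5](=[O:2])[O:8]1`

`Cl[C:10]([CH:1]=[C:5]=[O:2])=[O:6].FC[CH:3]=[O:8]>>FC[C@@H:3]1[O:6][C:10](Cl)=[CH:1][C:5](=[O:2])[O:8]1`

As drawn, from left to right, either reaction is a [4+2] cycloaddition of an alpha-oxoketene with a carbonyl compound to a 1,3-dioxin-4-one.

One thing separates the two drawings: the phenyl member carries a phenyl ring on C10, and the chloro member carries a chlorine atom there. Everything else in the drawings is the same. The alpha-oxoketene is a short chain in each case: O6 is double-bonded to C10, C10 is joined to C1, and C1 is double-bonded to C5, which is double-bonded to O2. The other partner is the same aldehyde in both reactions, fluoroacetaldehyde, with its carbonyl made up of C3 and O8 and a fluoromethyl group on C3. In each reaction the new bonds are O6-C3 and C5-O8, and no bond breaks outright. C3-O8, O6-C10 and C1-C5 each drop to a single bond, and C10-C1 rises to a double bond. The changed group sits on C10, which takes on no new bonding partner; C10 stands next to O6, one end of a new bond, and next to C1. The fluoromethyl group sits on C3, outside the ring. Each product is a six-membered ring running C3, O6, C10, C1, C5, O8, with O2 as a carbonyl oxygen on C5 and a double bond between C10 and C1. C10 bears phenyl in the phenyl member's product and chlorine in the chloro member's.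

Which barrier is the lower is said only for gaps over 1.0 kcal/mol; every barrier below is an electronic energy in the gas phase; each structure is the one optimised at B3LYP-D3(BJ)/def2-SVP, whatever the level of its energy; the zero of both barriers is the separated molecules. At M06-2X/def2-TZVP, the phenyl member has a barrier of 5.2 kcal/mol and the chloro member one of 6.0 kcal/mol, a gap of 0.8 kcal/mol: too close to call. The phenyl member comes to a barrier of 4.0 kcal/mol at ωB97M-V/def2-TZVP, the chloro member to one of 5.1 kcal/mol, a gap of 1.1 kcal/mol with the phenyl member as the lower. The change from M06-2X/def2-TZVP to ωB97M-V/def2-TZVP moves the phenyl member's barrier by -1.2 kcal/mol and the chloro member's by -0.9 kcal/mol; the chloro member's barrier less the phenyl member's makes a gap of +0.8 kcal/mol before the change and of +1.1 kcal/mol after, a move of 0.3 kcal/mol. Across 628 counted pairs of 377 reactions in this class, barriers move by 1.3 kcal/mol in the median, gaps by 0.3 kcal/mol, each taken without its sign; in eight of ten pairs the gap moves by 0.6 kcal/mol at most; the order that is called at M06-2X/def2-TZVP, in 302 pairs, stands at ωB97M-V/def2-TZVP in 245, is turned round in none and is too close to call in 57; this pair is among those counted. Where a further pair of the class comes in, the gap at ωB97M-V/def2-TZVP is usually found within 0.6 kcal/mol of the gap at M06-2X/def2-TZVP; a barrier by itself moves by 1.3 kcal/mol in the median, at least twice as far as a gap (0.3 kcal/mol); none of these numbers says how accurate either level is. This pair's gap moves by 0.3 kcal/mol, within the 0.6 kcal/mol that eight of ten keep; at M06-2X/def2-TZVP the two are too close to call; at ωB97M-V/def2-TZVP the phenyl member has the lower barrier.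

How often such an estimate holds was counted on some computed cases of the class; for further cases it may hold less often.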